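Look first at what sits around the reacting atoms in `C/[N:5]=[C:9](C)/[CH:7]=[C:1](/c1cccc(F)c1)[CH3:3]>>C[NH:5]/[C:9](C)=[CH:7]\[C:1](c1cccc(F)c1)=[CH2:3]`. C3 is a methyl carbon on C1, and C1 also bears a fluorophenyl ring. C1 is double-bonded to C7, which carries one hydrogen. C7 is joined to C9, which bears a second methyl group and is double-bonded to N5. N5 carries a third methyl group and has no hydrogen of its own. H3 is one of the three hydrogens on C3.

As drawn, from left to right, this step is a [1,5] sigmatropic shift of hydrogen from a methyl group, cis to the imine carbon and facing the lone pair of nitrogen, to the nitrogen of a 1-azadiene, giving a dienamine.

The drawing asks for these changes: H3-C3 breaks and H3-N5 forms. C3-C1 rises to a double bond and C7-C9 rises to a double bond, while C1-C7 drops to a single bond and C9-N5 drops to a single bond.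

The forecaster reasoned that H3 would have to be stretched a long way in a cyclic arrangement. It thought the nitrogen end should help a little, since its lone pair region should accept the hydrogen more readily than a carbon would. It expected the methyl group on C9 and the aryl ring on C1 to lower the saddle point somewhat through conjugation. The fluorophenyl ring was thought to have hardly any effect on the barrier.

The forecaster reasoned that an imine should lie below its enamine tautomer because a carbon-nitrogen double bond should be stronger than a carbon-carbon double bond plus a carbon-nitrogen single bond, a mistaken premise, since the imine comes out ahead only when its carbon-carbon single bond is counted too. It also reasoned that a terminal methylene should cost something against the substituted imine. It expected cross-conjugation with the aryl ring and donation from the nitrogen lone pair into the diene to pay some of that back. It concluded that the product should lie slightly uphill.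

Now the calculation. Unless something else is named, barriers are counted from the reactant at its lowest located minimum and given in electronic energy, in the gas phase, at ωB97M-V/def2-TZVP//B3LYP-D3(BJ)/def2-SVP. The climb comes out as a 25.8 kcal/mol barrier in electronic energy above the reactant at its lowest located minimum at ωB97M-V/def2-TZVP//B3LYP-D3(BJ)/def2-SVP in the gas phase. The blind forecast of 32.0 kcal/mol for the barrier in electronic energy above the reactant at its lowest located minimum at ωB97M-V/def2-TZVP//B3LYP-D3(BJ)/def2-SVP in the gas phase came out 6.2 kcal/mol too high.

Other levels come next. The barrier in electronic energy above the reactant at its lowest located minimum in the gas phase, always with the saddle point and the minima on both sides as optimised at B3LYP-D3(BJ)/def2-SVP, comes to 21.6 kcal/mol at B3LYP-D3(BJ)/def2-SVP, 23.5 kcal/mol at B3LYP-D3(BJ)/def2-TZVP, 19.7 kcal/mol at PBE0-D3(BJ)/def2-SVP, 24.8 kcal/mol at ωB97X-D/6-311+G(d,p) and 25.8 kcal/mol at ωB97M-V/def2-TZVP. A chemist reading these wants each figure set against the level that made the geometries. Going from B3LYP-D3(BJ)/def2-SVP to B3LYP-D3(BJ)/def2-TZVP//B3LYP-D3(BJ)/def2-SVP, in electronic energy in the gas phase, raises the barrier, counted from the reactant at its lowest located minimum, by 1.9 kcal/mol. Going from B3LYP-D3(BJ)/def2-SVP to PBE0-D3(BJ)/def2-SVP//B3LYP-D3(BJ)/def2-SVP, in electronic energy in the gas phase, lowers the barrier, counted from the reactant at its lowest located minimum, by 1.9 kcal/mol. Going from B3LYP-D3(BJ)/def2-SVP to ωB97X-D/6-311+G(d,p)//B3LYP-D3(BJ)/def2-SVP, in electronic energy in the gas phase, raises the barrier, counted from the reactant at its lowest located minimum, by 3.2 kcal/mol.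

Solvent comes last, in four continuum treatments. At B3LYP-D3(BJ)/def2-SVP, in electronic energy, a conductor-like polarizable continuum model of acetonitrile in place of the gas phase moves the barrier, counted from the reactant at its lowest located minimum, by 0.4 kcal/mol: the two values count as about the same. At B3LYP-D3(BJ)/def2-SVP, in electronic energy, the SMD (solvation model based on density) continuum model of acetonitrile in place of the gas phase moves the barrier, counted from the reactant at its lowest located minimum, by 0.4 kcal/mol: the two values count as about the same. The other solvent comes next. At B3LYP-D3(BJ)/def2-SVP, in electronic energy, a conductor-like polarizable continuum model of toluene in place of the gas phase moves the barrier, counted from the reactant at its lowest located minimum, by 0.2 kcal/mol: the two values count as about the same. At B3LYP-D3(BJ)/def2-SVP, in electronic energy, the SMD (solvation model based on density) continuum model of toluene in place of the gas phase moves the barrier, counted from the reactant at its lowest located minimum, by 0.1 kcal/mol: the two values count as about the same.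

That leaves where the step leads. The path shows a reaction energy that comes to 0.4 kcal/mol in electronic energy between the minima at the two ends of the path at B3LYP-D3(BJ)/def2-SVP in the gas phase. It also shows a reaction energy that comes to 0.9 kcal/mol in electronic energy between the minima at the two ends of the path at ωB97M-V/def2-TZVP//B3LYP-D3(BJ)/def2-SVP in the gas phase. The step has a reaction energy that comes to 0.7 kcal/mol in electronic energy between the reactant and the product, each at its lowest located minimum at ωB97M-V/def2-TZVP//B3LYP-D3(BJ)/def2-SVP in the gas phase. The blind forecast of 4.0 kcal/mol for the reaction energy in electronic energy between the reactant and the product, each at its lowest located minimum at ωB97M-V/def2-TZVP//B3LYP-D3(BJ)/def2-SVP in the gas phase came out 3.3 kcal/mol too high.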